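`Brc1ccc([C:1]#[N+:8][S-:5])cc1.CC(C)(C)[C:7]#[CH:9]`

Let's start at the board with what sits on the reacting atoms. C1, the carbon of the nitrile sulfide, carries a para-bromophenyl group. Next to it stands N8 with its formal positive charge, and S5 closes the chain with the formal negative charge. On the alkyne, C7 carries a tert-butyl group and C9 carries a single hydrogen. We write the step out: `Brc1ccc([C:1]#[N+:8][S-:5])cc1.CC(C)(C)[C:7]#[CH:9]>>CC(C)(C)[c:7]1[c:1](-c2ccc(Br)cc2)[n:8][s:5][cH:9]1`.

As drawn, from left to right, this step is a 1,3-dipolar cycloaddition of a nitrile sulfide to an alkyne.

We see two new bonds on the board, C1-C7 and S5-C9. The product on the right carries a five-membered ring.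

What height and what driving force would one expect from these structures alone? The forecaster reasoned that an unactivated alkyne would get no strong orbital help. It expected a barrier above those of nitrile sulfides with electron-poor partners. The forecaster also expected a large driving force. It reasoned that two pi bonds would become two sigma bonds and that the unstable dipole would be consumed.

Now we turn to the climb. For the numbers, what follows is electronic energy at ωB97M-V/def2-TZVP on geometries from B3LYP-D3(BJ)/def2-SVP in the gas phase wherever nothing else is named, with each barrier counted from the separated molecules. Our starting figure is a barrier in electronic energy above the separated molecules at ωB97M-V/def2-TZVP//B3LYP-D3(BJ)/def2-SVP in the gas phase that comes to 15.7 kcal/mol. The blind forecast of 14.0 kcal/mol for the barrier in electronic energy above the separated molecules at ωB97M-V/def2-TZVP//B3LYP-D3(BJ)/def2-SVP in the gas phase was 1.7 kcal/mol too low, which counts as a hit.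

Let's walk through the kinds of energy, one at a time. Next on the board goes a barrier in electronic energy with zero-point energy above the separated molecules at ωB97M-V/def2-TZVP//B3LYP-D3(BJ)/def2-SVP in the gas phase that comes to 16.2 kcal/mol. The thermal step brings us to a barrier in enthalpy above the separated molecules at ωB97M-V/def2-TZVP//B3LYP-D3(BJ)/def2-SVP in the gas phase that comes to 16.0 kcal/mol. Then we write a barrier in free energy (harmonic, 1 atm) above the separated molecules at ωB97M-V/def2-TZVP//B3LYP-D3(BJ)/def2-SVP in the gas phase that comes to 27.7 kcal/mol. The low modes get their own handling in a barrier in free energy (low modes after Grimme, 1 atm) above the separated molecules at ωB97M-V/def2-TZVP//B3LYP-D3(BJ)/def2-SVP in the gas phase that comes to 28.9 kcal/mol.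

The standard state of a free energy for dissolved molecules is the fixed reference concentration at which each species is counted. On that footing we have a barrier in free energy (harmonic, 1 M) above the separated molecules at ωB97M-V/def2-TZVP//B3LYP-D3(BJ)/def2-SVP in the gas phase that comes to 25.8 kcal/mol. With the low modes handled their own way, we have a barrier in free energy (low modes after Grimme, 1 M) above the separated molecules at ωB97M-V/def2-TZVP//B3LYP-D3(BJ)/def2-SVP in the gas phase that comes to 27.0 kcal/mol.

Where do we start counting? So far every number stands on the separated molecules. The two partners can also sit together as a complex at the reactant end of the path, and that minimum is a zero of its own. Counted from there, we get a barrier in electronic energy above the complex of the two partners at ωB97M-V/def2-TZVP//B3LYP-D3(BJ)/def2-SVP in the gas phase that comes to 22.5 kcal/mol. Its free-energy partner is a barrier in free energy (harmonic, 1 M) above the complex of the two partners at ωB97M-V/def2-TZVP//B3LYP-D3(BJ)/def2-SVP in the gas phase that comes to 24.3 kcal/mol.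

How far apart do the two zeros lie? Counted from the complex of the two partners the barrier in electronic energy at B3LYP-D3(BJ)/def2-SVP in the gas phase is 8.1 kcal/mol higher than counted from the separated molecules. One caution: in a basis of this size each partner borrows the other's basis functions once the two are close, which lowers the complex and the transition state by a few kcal/mol against the separated molecules (basis-set superposition).

That leaves where the step leads. The step closes with a -81.9 kcal/mol reaction energy in electronic energy between the separate, relaxed molecules of the two sides at ωB97M-V/def2-TZVP//B3LYP-D3(BJ)/def2-SVP in the gas phase. The blind forecast of -62.0 kcal/mol for the reaction energy in electronic energy between the separate, relaxed molecules of the two sides at ωB97M-V/def2-TZVP//B3LYP-D3(BJ)/def2-SVP in the gas phase was 19.9 kcal/mol too high. We also note a -75.0 kcal/mol reaction energy in electronic energy between the minima at the two ends of the path at ωB97M-V/def2-TZVP//B3LYP-D3(BJ)/def2-SVP in the gas phase. Beside it stands a -65.8 kcal/mol reaction energy in electronic energy between the minima at the two ends of the path at B3LYP-D3(BJ)/def2-SVP in the gas phase.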